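Notes to self on the cycloaddition of the enal with the cyclic enol ether. What the forecaster could see: the two drawn reactants, the drawn product, the bonds that change, the method and the medium. What it could not see: any energy, length, bond order or charge from the calculation. The whole step is `CC[C:2](=[CH2:8])[CH:5]=[O:3].C1C[CH:1]=[CH:7]O1>>CC[C:2]1=[CH:5][O:3][C@@H:7]2OCC[C@@H:1]2[CH2:8]1`, and partner A is `[CH2:8]=[C:2]([CH:5]=[O:3])CC`, which bears C2, O3, C5 and C8, and partner B is `[CH:1]1=[CH:7]OCC1`, which bears C1 and C7.

Reading the drawings alone. Partner A has a chain of four reacting atoms, C8, C2, C5 and O3, with an ethyl group on C2. Partner B is a five-membered ring with one oxygen, and that oxygen sits next to C7. C8-C1 forms and O3-C7 forms, so a new six-membered ring closes onto the five-membered one. In the product C7 carries two oxygens. The reacting atoms form a ring of six atoms at the saddle point, and the arrangement is exo.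

Now the forecast, in brief. The forecaster reasoned that partner A should be the electron-poor side, since C8 is conjugated to the carbonyl group. It reasoned that the ring oxygen of partner B would push density onto C1. C1 was thought to be the nucleophilic end and C8 the electrophilic end. From that polarisation the forecaster expected an uneven transition state, with the carbon-carbon contact expected to be the shorter one. The forecaster argued that O3 would be a weak nucleophile toward C7, since C7 would already be stabilised by its own oxygen, so the carbon-oxygen distance should stay long. The forecaster judged that the ethyl group would nudge the barrier up. It thought that partner B would not be an especially strong donor and that partner A would be only mildly activated, so a middling barrier was expected. The saddle point as a whole was expected to come early.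

On to the calculation, geometry to start with. The optimised saddle point has C8-C1 at 2.04 Å at the transition state, with a single imaginary frequency of 457i cm-1. The blind forecast of 2.05 Å for C8-C1 at the transition state was 0.01 Å too long, which counts as a hit. The other new contact is found as O3-C7 at 2.34 Å. For this oxygen contact, the forecast of 2.60 Å for O3-C7 was 0.26 Å too long. For reference, the finished ring has C8-C1 at 1.54 Å at the product end of the path and O3-C7 at 1.43 Å.

How far have the bonds come? A convention is needed here: bond orders are Wiberg bond orders in the IAO basis and charges are IAO charges, at B3LYP-D3(BJ)/def2-SVP. On that measure, C8-C1 has covered 47% of the way to its product bond order at the transition state, and O3-C7 has covered 20% of the way to its product bond order. In the imaginary mode, C8-C1 makes up 84% of the stretching of the two forming bonds in the imaginary mode. The old double bonds show a bond order of 1.39 for C8-C2 at the transition state and a bond order of 1.38 for C1-C7. On average the two forming bonds stand at 34% of their change in bond order. As to where the saddle point lies on the path, the blind forecast that the transition state would be early holds: the transition state is early.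

A side note on the orbitals, kept for later: the gap from the HOMO of partner A to the LUMO of partner B at B3LYP-D3(BJ)/def2-SVP, 7.8 eV, is larger than the gap from the HOMO of partner B to the LUMO of partner A at B3LYP-D3(BJ)/def2-SVP, 3.9 eV.

Finally the energies, and the convention for them: the level is ωB97M-V/def2-TZVP//B3LYP-D3(BJ)/def2-SVP in the gas phase and the energies are given in electronic energy, unless something else is named; a barrier is counted from the separated molecules. The whole step comes with a -32.8 kcal/mol reaction energy in electronic energy between the separate, relaxed molecules of the two sides at ωB97M-V/def2-TZVP//B3LYP-D3(BJ)/def2-SVP in the gas phase. Getting over the saddle point takes a barrier in electronic energy above the separated molecules at ωB97M-V/def2-TZVP//B3LYP-D3(BJ)/def2-SVP in the gas phase that comes to 22.5 kcal/mol. The blind forecast of 19.5 kcal/mol for the barrier in electronic energy above the separated molecules at ωB97M-V/def2-TZVP//B3LYP-D3(BJ)/def2-SVP in the gas phase was 3.0 kcal/mol too low.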